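How high is the climb when nitrous oxide adds to this alkene, and where on the way does the transition state lie?

Take the bonds that have to be made, in the reaction as drawn, `[N-:3]=[N+:5]=[O:7].CS(=O)(=O)[C:6](C)=[CH2:2]>>CS(=O)(=O)[C@:6]1(C)[O:7][N:5]=[N:3][CH2:2]1`. O7-C6 forms, and N3-C2 forms. Between them they tie the two ends of the nitrous oxide unit, O7 and N3, to the two carbons of the alkene, C6 and C2. The double bond C6-C2 drops to a single bond, and O7-N5 drops to a single bond.

Let us read the two partners slowly. In `[N-:3]=[N+:5]=[O:7]` three atoms form a chain: N3 at one end, N5 in the middle, O7 at the other end. Each end atom is bound to N5 alone. N3 carries the formal negative charge and N5 the formal positive charge. In `CS(=O)(=O)[C:6](C)=[CH2:2]` the carbon C6 bears a methyl group and a methylsulfonyl group, and C2 is a methylene end with two hydrogens. So O7 goes to the substituted carbon and N3 goes to the methylene end. The product `CS(=O)(=O)[C@:6]1(C)[O:7][N:5]=[N:3][CH2:2]1` holds a ring of five atoms, and C6, O7, N5, N3 and C2 run round it. C6 keeps its methyl group and its methylsulfonyl group and is now a ring atom bound to O7. The formal charges of N3 and N5 are gone from the drawing.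

As drawn, from left to right, this step is a 1,3-dipolar cycloaddition of nitrous oxide to an alkene.

For what comes next, here the level is B3LYP-D3(BJ)/def2-SVP in the gas phase, energies are told in electronic energy and a barrier is measured from the complex of the two partners, save where something else is named. The bond orders are of Wiberg's kind, in the IAO basis.

Now keep your eye on two pairs of atoms, O7 with C6 and N3 with C2, as we leave the reactant end of the path.

23% of the way along the stretch of the path in which the bonds change, the electronic energy at B3LYP-D3(BJ)/def2-SVP in the gas phase lies 22.7 kcal/mol above the complex of the two partners; O7-C6 measures 2.30 Å (bond order 0.13), N3-C2 measures 2.19 Å (0.20).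

Where does the transition state lie? The transition state lies at 43% of the stretch of the path in which the bonds change.

How high does it stand? The calculation gives a barrier of 27.0 kcal/mol above the complex of the two partners, in electronic energy at B3LYP-D3(BJ)/def2-SVP in the gas phase. Beside it stands a barrier of 31.6 kcal/mol above the complex of the two partners, in electronic energy at ωB97M-V/def2-TZVP//B3LYP-D3(BJ)/def2-SVP in the gas phase.

How far have the bond changes come at that point? Judged by how far the bond changes have come at the transition state, 39% on average (under 40% early, over 60% late), the transition state is early; the per cent of the stretch says where it lies on the way, which is another measure. The path has a single stage.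

Now go on along the path and look again at O7-C6 and N3-C2.

98% of the way along the stretch of the path in which the bonds change, the electronic energy at B3LYP-D3(BJ)/def2-SVP in the gas phase lies 1.2 kcal/mol below the complex of the two partners; O7-C6 measures 1.55 Å (bond order 0.86), N3-C2 measures 1.49 Å (0.97). From the point at 98% of that stretch the energy has 4.8 kcal/mol yet to fall to the minimum at the product end of the path. The step comes to a -6.0 kcal/mol reaction energy between the minima at the two ends of the path, in electronic energy at B3LYP-D3(BJ)/def2-SVP in the gas phase.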